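`CO[C:4]1=[C:5](COC(C)=O)[CH2:9][S:2](=O)(=O)[CH2:8]1`

The bonds to watch are C9-S2 and C8-S2 in this reaction: `CO[C:4]1=[C:5](COC(C)=O)[CH2:9][S:2](=O)(=O)[CH2:8]1>>CO[C:4]([C:5](COC(C)=O)=[CH2:9])=[CH2:8].O=[S:2]=O`. The step drawn here, read from left to right, is a cheletropic loss of sulfur dioxide from a 3-sulfolene to a diene. The reactant, `COC1=C(COC(C)=O)CS(=O)(=O)C1`, is one molecule: a five-membered cyclic sulfone with one carbon-carbon double bond in its ring. In the labelled drawing, `CO[C:4]1=[C:5](COC(C)=O)[CH2:9][S:2](=O)(=O)[CH2:8]1`, S2 is bonded to the methylene carbons C8 and C9, and both of those bonds break in the same step. With them gone, S2 and its two oxygens are a molecule of their own, sulfur dioxide, `O=S=O`. The carbon part is the open-chain diene `[CH2:9]=[C:5](COC(C)=O)[C:4](=[CH2:8])OC`, in which the ring is gone. No pair of atoms that stood apart in the reactant is joined in the products: the new bonding lies between carbons that were already neighbours. C9-C5 rises to a double bond, and C4-C8 rises to a double bond. C5-C4, the double bond of the ring, drops to a single bond. C8 and C9 are the two methylene ends of the diene, each carrying two hydrogens. C4 carries a methoxy group through its oxygen. C5 carries a methylene arm that ends in an acetate ester.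

The geometries, the harmonic frequencies and the energies all come from one level, B3LYP-D3(BJ)/def2-SVP in the gas phase; the class is one in which one molecule becomes two; for both reaction energies the reactant side's energy is taken off the product side's: a difference between the separate, relaxed molecules of the two sides. This step has an electronic reaction energy of 6.7 kcal/mol; with zero-point energy it stands at 3.5 kcal/mol: a correction of -3.2 kcal/mol. Zero-point energy is what vibrations hold even at absolute zero; two molecules made from one have fewer vibrations together than the one had. Over 8,144 computed steps of every class in which one molecule becomes two (up to 24 non-hydrogen atoms), the correction has a median of -3.8 kcal/mol, and four in five lie between -5.0 kcal/mol and -2.4 kcal/mol; where no class is known, take 3.8 kcal/mol off the electronic reaction energy and keep a margin of 1.4 kcal/mol. The 493 steps counted for this class have their median correction at -3.5 kcal/mol, and four in five of the corrections lie between -3.8 kcal/mol and -3.2 kcal/mol; this step lies at the upper end of that range. The finer rule puts the reaction energy with zero-point energy of a further step of the class at its electronic reaction energy less 3.5 kcal/mol, margin 0.3 kcal/mol, that range's farthest reach from its median; it is the correction's spread that the margin measures: how accurate the reaction energy is at this level is another matter. For this step the coarser estimate is 2.9 kcal/mol, the computed value 3.5 kcal/mol: 0.6 kcal/mol away, inside the coarser rule's margin of 1.4 kcal/mol. The class's rule on this step: 6.7 kcal/mol less 3.5 kcal/mol gives 3.2 kcal/mol, 0.3 kcal/mol from the computed 3.5 kcal/mol, inside the class's margin of 0.3 kcal/mol; the nearer estimate is the class's. On the same geometries the more reliable ωB97M-V/def2-TZVP gives this step an electronic reaction energy of +15.9 kcal/mol.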